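Start with what the drawing settles: `c1ccc(O[C@H:1]2[N:7]=[CH:4][CH2:3]2)cc1>>c1ccc(O/[CH:1]=[N:7]\[CH:4]=[CH2:3])cc1`. C1 carries a hydrogen and the phenoxy group, bound through its oxygen, and sits in a four-membered ring between N7 and C3. C3 is a methylene carbon, and C4 carries one hydrogen and is doubly bonded to N7. The phenoxy group therefore stands on one end of C3-C1, the one ring bond that breaks. C3-C4 rises to a double bond, N7-C1 rises to a double bond, and C4-N7 drops to a single bond.

The step drawn here, read from left to right, is a four-electron ring opening of a 1-azetine.

A sceptic wants several things established before accepting that drawing as a single event. Do these four changes belong to one passage over one barrier, or does something stand between the two ends? The path has a single stage. Is the structure at the top a genuine saddle point? The optimised structure has a single imaginary frequency of 726i cm-1.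

How long is the breaking bond by then? The ring in the reactant has a C3-C1 distance of 1.56 Å at the reactant end of the path, and the calculation places the saddle point at a C3-C1 distance of 2.15 Å at the transition state.

A length speaks for one bond only, and three others are involved. By bond order is meant the Wiberg bond order in the IAO basis, by charge the IAO charge, at B3LYP-D3(BJ)/def2-SVP. How far has each of the four come? The breaking bond shows a bond order of 0.52 for C3-C1 at the transition state, and C3-C1 has made 48% of its change in bond order. The remaining three carry a bond order of 1.32 for C3-C4, a bond order of 1.26 for N7-C1 and a bond order of 1.57 for C4-N7. Where between reactant and product does this structure lie? This is a central transition state.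

What happens to the charge at the two ends of the breaking bond? For the methylene end, the calculation places a charge of -0.31 e on C3 at the reactant end of the path beside a charge of -0.41 e on C3 at the transition state. For the end bearing the phenoxy group, it places a charge of 0.20 e on C1 at the reactant end of the path beside a charge of 0.23 e on C1 at the transition state.

Only now is it time to ask what the passage costs. Unless something else is named, an energy here is an electronic energy at ωB97M-V/def2-TZVP on geometries from B3LYP-D3(BJ)/def2-SVP in the gas phase, and a barrier is counted from the minimum at the reactant end of the path. The climb comes out as a barrier in electronic energy above the minimum at the reactant end of the path at ωB97M-V/def2-TZVP//B3LYP-D3(BJ)/def2-SVP in the gas phase that comes to 40.8 kcal/mol. And where does the step end? For the open-chain product, the calculation has a reaction energy in electronic energy between the minima at the two ends of the path at ωB97M-V/def2-TZVP//B3LYP-D3(BJ)/def2-SVP in the gas phase that comes to -6.5 kcal/mol.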